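The dimethoxymethyl member: `COC(OC)[C@@H:8]([C:1](C)=[O:5])[SiH:3](C)C>>COC(OC)/[CH:8]=[C:1](/C)[O:5][SiH:3](C)C`. The 3-furyl member: `C[C:1](=[O:5])[C@H:8](c1ccoc1)[SiH:3](C)C>>C/[C:1]([O:5][SiH:3](C)C)=[CH:8]/c1ccoc1`. As drawn, from left to right, either reaction is a 1,3-shift of a silyl group from carbon to oxygen.

Single change between the two structures: the group on C8, a dimethoxymethyl group in the dimethoxymethyl member and a 3-furyl ring in the 3-furyl member. The dimethoxymethyl group is one carbon bearing a hydrogen and two methoxy groups. The 3-furyl group is a five-membered ring with one oxygen atom, joined through a carbon one atom removed from that oxygen. Now the common frame. Each reactant is a methyl ketone: carbonyl carbon C1 carries a methyl group and a double bond to O5. C1 is bonded to C8, a stereocentre holding one hydrogen, the varied group and Si3. Si3 carries two methyl groups and one hydrogen, making it a dimethylsilyl group. For both reactions, Si3-O5 forms and Si3-C8 breaks. In the same step, C8-C1 rises to a double bond and C1-O5 drops to a single bond. Note for later: the varied group sits directly on C8, a reacting atom, and its own bonds are drawn alike on both sides. Each product is a silyl enol ether, with the dimethylsilyl group on O5 and the varied group and one hydrogen on C8.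

Either member's barrier starts from the reactant at its lowest located minimum; the numbers compared are electronic energies at B3LYP-D3(BJ)/def2-SVP; which barrier is the lower is said only for gaps over 1.0 kcal/mol; the energies in both media rest on the geometries optimised in the gas phase. In the gas phase the calculation gives 34.7 kcal/mol for the dimethoxymethyl member and 35.2 kcal/mol for the 3-furyl member; at 0.5 kcal/mol apart the two are too close to call. The dimethoxymethyl member comes to a barrier of 34.5 kcal/mol in a conductor-like polarizable continuum model of acetonitrile, the 3-furyl member to one of 35.9 kcal/mol: the dimethoxymethyl member has the lower one, by 1.4 kcal/mol. The barriers move by -0.2 kcal/mol for the dimethoxymethyl member and by +0.7 kcal/mol for the 3-furyl member between the gas phase and the conductor-like model of acetonitrile: the gap (the 3-furyl member's barrier less the dimethoxymethyl member's) goes from +0.5 kcal/mol to +1.4 kcal/mol and so moves by 0.9 kcal/mol. Across 196 counted pairs of 185 reactions in this class, barriers move by 0.8 kcal/mol in the median, gaps by 0.5 kcal/mol, each taken without its sign; in eight of ten pairs the gap moves by 0.9 kcal/mol at most; among the 127 pairs with a called gap in the gas phase the order is the same in the conductor-like model of acetonitrile for 114, the other way round for none and too close to call for 13; the count holds this pair too. When a further pair of the class is taken up, the gap in the gas phase carries over to the conductor-like model of acetonitrile as it is, within 0.9 kcal/mol in eight cases of ten; a single barrier moves further, though by less than twice as much: 0.8 kcal/mol in the median against 0.5 kcal/mol; these numbers are on the change of medium alone, not on how true the continuum model is. Here the gap moves by 0.9 kcal/mol and so lies within the 0.9 kcal/mol that eight of ten keep; in the gas phase the two are too close to call; in the conductor-like model of acetonitrile the dimethoxymethyl member has the lower barrier.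

How often such an estimate holds was counted on some computed cases of the class; for further cases it may hold less often.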